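Question: how does the formyl group in `C/[CH:2]=[C:8](/O)[N:5](O)[CH:9]=O` move from nitrogen to carbon to give `C[C@@H:2]([CH:9]=O)/[C:8](O)=[N:5]/O`, how high does the path go, and where on it does the transition state lie?

Start with the groups around the reacting atoms. C2 carries a methyl group and a hydrogen and is drawn with a double bond to C8. C8 bears a hydroxy group and is joined to N5. N5 bears a hydroxy group of its own and the formyl carbon C9. In the product the formyl group stands on C2, which has become a stereocentre. As for the bonds, C9-C2 forms and N5-C9 breaks. In the drawn structures C8-C2 drops to a single bond and N5-C8 rises to a double bond. At the transition state the reacting atoms C2, C8, N5 and C9 form a ring of four atoms.

What would one expect from the structures alone? The forecaster reasoned that C2 would act as the nucleophilic end of the unit, and it thought that the hydroxy group on C8 would push further electron density toward C2. The forecaster judged C9 to be a strong electrophile, since its carbonyl oxygen could take up density. It reasoned that the attack of C2 on C9 should open the reaction, so that C9-C2 would change before N5-C9. The forecaster pictured C9 becoming tetrahedral, and it expected the nitrogen to leave afterwards. The forecaster therefore expected a path in two stages over a single barrier. The forecaster argued that the migrating group would have poor orbital overlap across the four-membered arrangement, and it expected the two hydroxy groups to moderate the cost. The forecaster thought that both bond changes would be partly advanced at the saddle point, so it guessed a central transition state.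

Now the path itself, from the reactant end to the product end. Two conventions come in here: the level is B3LYP-D3(BJ)/def2-SVP in the gas phase and the energies are given in electronic energy, unless something else is named; a barrier is counted from the minimum at the reactant end of the path. Further, by bond order is meant the Wiberg bond order in the IAO basis, by charge the IAO charge. The thing to look at where the stretch opens is the distance between the two carbon atoms that are to be joined, set beside the bond that still ties the formyl group to nitrogen: 1% into the stretch of the path in which the bonds change, the electronic energy at B3LYP-D3(BJ)/def2-SVP in the gas phase stands at 9.7 kcal/mol above the minimum at the reactant end of the path; C9-C2 is 2.80 Å long (bond order 0.03), N5-C9 is 1.40 Å long (1.09).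

How high is the top of the path? The calculation finds a barrier of 43.7 kcal/mol in electronic energy above the minimum at the reactant end of the path at B3LYP-D3(BJ)/def2-SVP in the gas phase. On the same geometries, the second level yields a barrier of 43.4 kcal/mol in electronic energy above the minimum at the reactant end of the path at ωB97M-V/def2-TZVP//B3LYP-D3(BJ)/def2-SVP in the gas phase. Concerning this height, the blind forecast of 32.0 kcal/mol for the barrier in electronic energy above the minimum at the reactant end of the path at B3LYP-D3(BJ)/def2-SVP in the gas phase lies 11.7 kcal/mol under the calculated value.

Where does that top lie among the bond changes? In the calculation, the transition state comes at 53% of the stretch of the path in which the bonds change. The blind forecast that the transition state would be central holds: judged by how far the bond changes have come, the transition state is central.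

Next, look at the same two bonds at the far end of the stretch, where the formyl group has reached its new place: 100% into the stretch of the path in which the bonds change, the electronic energy at B3LYP-D3(BJ)/def2-SVP in the gas phase stands at 6.8 kcal/mol above the minimum at the reactant end of the path; C9-C2 is 1.56 Å long (bond order 0.92), N5-C9 is 2.24 Å long (0.09).

Do the two bonds change one after the other? On the sequence, the blind forecast that C9-C2 would change before N5-C9 along the path stays open: the calculation does not settle it. As to the shape of the path, the forecast that the path would run in two stages does not hold: along the path the bonds change in one stage.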